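4-bromophenyl member: `C[N+:3](=[CH2:7])[N-:8]C(=O)C(F)(F)F.Brc1ccc([C:4]#[CH:5])cc1>>C[N:3]1[CH2:7][CH:5]=[C:4](c2ccc(Br)cc2)[N:8]1C(=O)C(F)(F)F`. Cyanomethyl member: `C[N+:3](=[CH2:7])[N-:8]C(=O)C(F)(F)F.N#CC[C:4]#[CH:5]>>C[N:3]1[CH2:7][CH:5]=[C:4](CC#N)[N:8]1C(=O)C(F)(F)F`.

Taken from left to right as drawn, each of the two reactions is a 1,3-dipolar cycloaddition of an azomethine imine to an alkyne.

One change separates the two members: the group on C4, a 4-bromophenyl ring in the 4-bromophenyl member and a cyanomethyl group in the cyanomethyl member. The left-hand side of each holds two molecules. One is the same azomethine imine in both: N3 carries a methyl group and a positive formal charge and is double-bonded to the methylene carbon C7. N3 is also bonded to N8, which carries a negative formal charge and an acyl group ending in trifluoromethyl. The other molecule is a terminal alkyne, C4 triple-bonded to C5, with a hydrogen on C5. The right-hand side of each holds one molecule, a five-membered ring of two nitrogens and three carbons. Two bonds are new there: C7-C5 forms, and N8-C4 forms. No bond is gone outright as drawn. C7-N3 drops to a single bond, C5-C4 is a triple bond on the left and a double bond on the right, and the formal charges on N3 and N8 are gone. The changed group stands directly on C4 on both sides, on an atom whose bonds change. In the 4-bromophenyl member a ring carbon is the atom attached to C4, and the bromine stands para to that carbon. In the cyanomethyl member a methylene carbon is attached to C4, and the cyano group sits on that methylene.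

The reaction energies compared are electronic ones, from the single level B3LYP-D3(BJ)/def2-SVP; the same structures, those optimised in the gas phase, are used in both media; one definition serves both members: right-hand side less left-hand side, taken between the separate, relaxed molecules of the two sides; lower means more negative or less positive, and a lower member is named only where the two differ by more than 1.0 kcal/mol.

The 4-bromophenyl member's reaction energy in the gas phase amounts to -59.7 kcal/mol, the cyanomethyl member's to -63.9 kcal/mol: the cyanomethyl member is lower in reaction energy by 4.2 kcal/mol.

The 4-bromophenyl member has a reaction energy of -54.2 kcal/mol in a conductor-like polarizable continuum model of acetonitrile, the cyanomethyl member one of -57.3 kcal/mol: the cyanomethyl member is lower in reaction energy by 3.1 kcal/mol.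

Subtracting the 4-bromophenyl member's reaction energy from the cyanomethyl member's gives the energy of a formal exchange: the cyanomethyl member's reaction forwards, the 4-bromophenyl member's backwards.

The step from the gas phase to the conductor-like model of acetonitrile changes the reaction energy of the 4-bromophenyl member by +5.5 kcal/mol and that of the cyanomethyl member by +6.6 kcal/mol; the difference was -4.2 kcal/mol and becomes -3.1 kcal/mol: a change of 1.1 kcal/mol.

From 257 reactions of this class 263 pairs were formed and counted: this change of medium shifts a reaction energy by 5.7 kcal/mol and the difference within a pair by 0.6 kcal/mol, median sizes; in eight pairs out of ten the difference changes by at most 1.3 kcal/mol; a lower member can be named in the gas phase in 197 pairs: in the conductor-like model of acetonitrile the same member is lower in 179, the other in none, and the call is too close in 18; this pair is one of the pairs counted for the class.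

For a pair of the class that was not counted, no correction is applied: the difference in the gas phase is taken over in the conductor-like model of acetonitrile, and eight times out of ten that misses by 1.3 kcal/mol or less; in 179 of the 197 ranked pairs the lower member stays the same; single reaction energies are shifted at least twice as much, 5.7 kcal/mol against 0.6 kcal/mol in the median; the counts compare one setting with the other and give no verdict on the continuum model.

Held against that rule, this pair's difference changes by 1.1 kcal/mol, within the rule's 1.3 kcal/mol; the ranking is the same both times: the cyanomethyl member lies lower in the gas phase and in the conductor-like model of acetonitrile.

How often such an estimate holds was counted on some computed cases of the class; for further cases it may hold less often.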